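Which groups sit on or next to the reacting atoms of `O=[S@@:3]1[CH2:2][C:5](c2cccc(F)c2)=[CH:7][CH2:6][O:8]1>>O=[S:3]=[O:8].Fc1cccc([C:5](=[CH2:2])[CH:7]=[CH2:6])c1`? On the left stands one six-membered ring, made of S3, C2, C5, C7, C6 and O8. S3 carries a doubly bonded oxygen that bears no label, and it is drawn with a defined configuration. C2 is a methylene group lying between S3 and C5. C5 carries the one substituent on the carbon part of the ring: a phenyl ring with fluorine at a meta position. C7 bears one hydrogen and is double-bonded to C5. C6 is also a methylene group, lying between C7 and O8, and O8 links C6 to S3.

The step drawn here, read from left to right, is a retro-hetero-Diels-Alder loss of sulfur dioxide from a sultine to a diene.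

Which bonds break? Two bonds break: C2-S3 and C6-O8. Both are bonds of the ring. C2-S3 joins a methylene carbon to sulfur, and C6-O8 joins the other methylene carbon to the ring oxygen. The ring therefore opens at two places and comes apart into two molecules. No pair of atoms that stood apart in the sultine is joined in the products.

What becomes of the bonds that stay? C2-C5 rises to a double bond. C7-C6 rises to a double bond. C5-C7 drops to a single bond. O8-S3 rises to a double bond. The four carbons C2, C5, C7 and C6 make up the open chain of the diene, and S3, O8 and the unlabelled oxygen make up sulfur dioxide. The configuration drawn at S3 has no counterpart in that small molecule.

Where does the substituent end up? The fluorinated phenyl ring stays on C5, an inner carbon of the diene, and its link to C5 takes no part in the change. C5 stands next to C2 and two bonds away from C6. C2 and C6, the carbons that part from the sulfur-oxygen unit, bear hydrogens and no other substituent, and they become the two methylene ends of the diene.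

What do the reacting atoms make at the saddle point? There S3, C2, C5, C7, C6 and O8 form a ring of six atoms, and the shape is exo.

At B3LYP-D3(BJ)/def2-SVP in the gas phase: electronic energies, counted from the minimum at the reactant end of the path; a bond's progress is the share made of its change in Wiberg bond order between the path's two ends. 18.2 kcal/mol up to the saddle point, +7.6 kcal/mol from end to end of the path. At the saddle point C2-S3 measures 2.26 Å (bond order 0.43) and C6-O8 measures 2.00 Å (bond order 0.37).

The 134 steps of its class, computed alike, have a median of 55% for how far the two breaking bonds have come at the saddle point, and eight of ten lie between 52% and 57%; here it is 55% on the mean: this step lies inside that span. Halved at the median of their reaction energies, +6.8 kcal/mol, these steps show a median of 54% at the saddle points of the less uphill half and of 56% in the other half: in this class the bonds have come less far at the saddle points of the less uphill steps; this step is of the more uphill half. Three classes, computed alike and ordered by their median reaction energies, each with that median and, behind it, the median of how far the bonds have come at its saddle points: 44 steps of the kind a [2+2] cycloaddition of a ketene with an alkyne to a cyclobutenone: -40.1 kcal/mol, 42%; 498 steps of the kind a 1,3-dipolar cycloaddition of a sulfine (a thiocarbonyl oxide) to an alkene: -32.0 kcal/mol, 37%; this step's own class, 134 steps: +6.8 kcal/mol, 55%. Within 3 points of the median of this step's class: there lie eight of ten or more of its steps, and so much a next step of the class has to allow for; less far the less uphill that next step is. At the more reliable ωB97M-V/def2-TZVP the median reaction energy for the 1,3-dipolar cycloaddition of a sulfine to an alkene would be about -28 kcal/mol in place of -32.0 kcal/mol.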